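`CC[N:3]=[N+:1]=[N-:7].FC(F)(F)OC[C:8]#[CH:6]>>CC[n:3]1[n:1][n:7][c:8](COC(F)(F)F)[cH:6]1`

`CC[N:3]=[N+:1]=[N-:7].c1ccc(C[C:8]#[CH:6])nc1>>CC[n:3]1[n:1][n:7][c:8](Cc2ccccn2)[cH:6]1`

The two reactions drawn here belong to one class: read from left to right, each is a 1,3-dipolar cycloaddition of an azide to an alkyne.

The trifluoromethoxy member and the 2-pyridyl member share one azide: ethyl azide, with the ethyl group on N3, the formal positive charge on the middle nitrogen N1 and the formal negative charge on the end nitrogen N7. They also share the alkyne unit: a terminal alkyne with hydrogen on C6 and a methylene carbon on C8. Two bonds form in each reaction, N3-C6 and N7-C8. Nothing breaks as drawn: N3, N1 and N7 stay linked in a row, and C6 stays bonded to C8, now inside a ring. The one change is the group on that methylene carbon. In the trifluoromethoxy member it's a trifluoromethoxy group, attached through its oxygen. In the 2-pyridyl member it's a pyridine ring, attached through the ring carbon next to the ring nitrogen. The methylene carbon separates the group from C8, so in neither member is it on a reacting atom or next to one. Both products are triazoles, each with a five-membered ring of three nitrogens and two carbons. Ethyl stays on N3, hydrogen on C6, and the methylene carbon with its group on C8.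

All barriers here are electronic energies in the gas phase; the energies at both levels rest on the geometries optimised at B3LYP-D3(BJ)/def2-SVP; the zero of both barriers is the separated molecules; gaps of 1.0 kcal/mol or less are left uncalled.

At B3LYP-D3(BJ)/def2-SVP the barrier is 11.1 kcal/mol for the trifluoromethoxy member and 14.6 kcal/mol for the 2-pyridyl member; the gap is 3.5 kcal/mol, and the lower barrier is the trifluoromethoxy member's.

For the trifluoromethoxy member the barrier at ωB97M-V/def2-TZVP is 16.6 kcal/mol, for the 2-pyridyl member it is 20.1 kcal/mol, a gap of 3.5 kcal/mol with the trifluoromethoxy member as the lower.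

The change from B3LYP-D3(BJ)/def2-SVP to ωB97M-V/def2-TZVP moves the trifluoromethoxy member's barrier by +5.5 kcal/mol and the 2-pyridyl member's by +5.5 kcal/mol: taken as the 2-pyridyl member's barrier less the trifluoromethoxy member's, the gap is +3.5 kcal/mol before the change and after, no move to the tenth.

Among 420 counted pairs that 327 reactions of the class form, by size, the median move is 6.0 kcal/mol for a barrier and 0.4 kcal/mol for a gap, and eight gaps of ten move by 0.7 kcal/mol or less; counted over the 226 pairs whose gap is called at B3LYP-D3(BJ)/def2-SVP: the same order at ωB97M-V/def2-TZVP in 192, the other order in 1, too close to call in 33; this pair is one of those counted.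

Turning to a further pair of the class, the gap at B3LYP-D3(BJ)/def2-SVP carries over to ωB97M-V/def2-TZVP as it is, within 0.7 kcal/mol in eight cases of ten; a single barrier is another matter: its median move, 6.0 kcal/mol, is at least twice the gap's, 0.4 kcal/mol; none of these numbers says how accurate either level is.

The gap of this pair moves by 0.0 kcal/mol, which lies within the 0.7 kcal/mol of eight in ten; the pair's order holds: the trifluoromethoxy member has the lower barrier at B3LYP-D3(BJ)/def2-SVP and at ωB97M-V/def2-TZVP.

How often such an estimate holds was counted on some computed cases of the class; for further cases it may hold less often.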